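Start with the two partners as drawn. `CC[C:4]#[N+:5][N-:2]C` is a three-atom chain of C4, N5 and N2, with an ethyl group on C4, a methyl group on N2, a formal plus on N5 and a formal minus on N2. `CS(=O)(=O)/[CH:6]=[CH:8]/C` is an alkene with C6 double-bonded to C8, a methylsulfonyl group on C6 and a methyl group on C8. Each end of the chain carries one group, and each alkene carbon carries one group and one hydrogen.

The chain has two ends that can bond and the alkene has two carbons to take them, so the pair can join in two ways. Both ways close a ring of five atoms, built from C4, N5, N2 and the two alkene carbons, and in either case C6-C8 drops to a single bond and C4-N5 drops from a triple to a double bond. One way is the methylsulfonyl-bearing carbon at carbon path, `CC[C:4]#[N+:5][N-:2]C.CS(=O)(=O)/[CH:6]=[CH:8]/C>>CC[C:4]1=[N:5][N:2](C)[C@H:8](C)[C@H:6]1S(C)(=O)=O`. There C4-C6 forms and N2-C8 forms, and the sulfonyl group ends up on the ring carbon bonded to C4. The other way is the methylsulfonyl-bearing carbon at nitrogen path, `CC[C:4]#[N+:5][N-:2]C.CS(=O)(=O)/[CH:6]=[CH:8]/C>>CC[C:4]1=[N:5][N:2](C)[C@@H:6](S(C)(=O)=O)[C@@H:8]1C`. There C4-C8 forms and N2-C6 forms, and the sulfonyl group ends up on the ring carbon bonded to N2.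

From the structures alone the forecaster reasoned that C4 would be the nucleophilic end of the chain. It reasoned that the main orbital interaction would run from the filled orbital of the chain to the empty orbital of the alkene. It thought that the large lobe of this empty orbital would sit on C8 and not on C6. The forecaster argued that C4 should therefore pair with C8 and N2 with C6. The forecaster pictured the ethyl group on C4 pressed against the sulfonyl group if C4 were to bond to C6. It judged that the other pairing would give the sulfonyl group more room beside N2. The forecaster expected that the methylsulfonyl-bearing carbon at nitrogen path would have the lower barrier, and it expected a definite gap in that direction.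

Unless something else is named, barriers are counted from the separated molecules and given in electronic energy, in the gas phase, at ωB97M-V/def2-TZVP//B3LYP-D3(BJ)/def2-SVP. The blind forecast that the methylsulfonyl-bearing carbon at nitrogen path would have the lower barrier does not hold: the barrier in electronic energy above the separated molecules at ωB97M-V/def2-TZVP//B3LYP-D3(BJ)/def2-SVP in the gas phase on the methylsulfonyl-bearing carbon at nitrogen path, 1.3 kcal/mol, is higher than that on the methylsulfonyl-bearing carbon at carbon path, -3.8 kcal/mol. As for the size of the gap, the blind forecast of 2.5 kcal/mol for the gap by which the methylsulfonyl-bearing carbon at nitrogen path would lie below the other, both barriers taken in electronic energy above the separated molecules at ωB97M-V/def2-TZVP//B3LYP-D3(BJ)/def2-SVP in the gas phase, came out 7.6 kcal/mol too large.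

Now to the transition states themselves. In both paths the reacting atoms form a ring of five atoms at the transition state. By bond order is meant the Wiberg bond order in the IAO basis, by charge the IAO charge, at B3LYP-D3(BJ)/def2-SVP. The transition state is early in both paths. Each new bond has its own progress figure, and the pairs are best read one path at a time. C4-C6 has covered 19% of the way to its product bond order at the transition state of the methylsulfonyl-bearing carbon at carbon path, and N2-C8 has covered 24% of the way to its product bond order. Turning to the other pairing, C4-C8 has covered 24% of the way to its product bond order at the transition state of the methylsulfonyl-bearing carbon at nitrogen path, and N2-C6 has covered 16% of the way to its product bond order.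

With both barriers on the table, the comparison can be stated. The methylsulfonyl-bearing carbon at carbon path is favoured over the methylsulfonyl-bearing carbon at nitrogen path, of the paths computed. In numbers, the barrier in electronic energy above the separated molecules at ωB97M-V/def2-TZVP//B3LYP-D3(BJ)/def2-SVP in the gas phase of the methylsulfonyl-bearing carbon at carbon path lies 5.1 kcal/mol below that of the methylsulfonyl-bearing carbon at nitrogen path. There is a second pair of barriers to set beside these: the barrier in electronic energy above the separated molecules at B3LYP-D3(BJ)/def2-SVP in the gas phase on the methylsulfonyl-bearing carbon at nitrogen path, -5.4 kcal/mol, is higher than that on the methylsulfonyl-bearing carbon at carbon path, -10.0 kcal/mol.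

What about the ends of the two paths? The ring products are `CCC1=NN(C)[C@H](C)[C@H]1S(C)(=O)=O` and `CCC1=NN(C)[C@@H](S(C)(=O)=O)[C@@H]1C`, the same ring atoms with the methyl and methylsulfonyl groups swapped between the two carbons that came from the alkene. The reaction energy in electronic energy between the separate, relaxed molecules of the two sides at ωB97M-V/def2-TZVP//B3LYP-D3(BJ)/def2-SVP in the gas phase on the methylsulfonyl-bearing carbon at nitrogen path, -72.6 kcal/mol, and that on the methylsulfonyl-bearing carbon at carbon path, -72.9 kcal/mol, are about the same.

That leaves the charges at the transition states, atom by atom. At the nitrogen end of the chain, the charge on N2 at the transition state of the methylsulfonyl-bearing carbon at nitrogen path, -0.19 e, is more positive than that at the transition state of the methylsulfonyl-bearing carbon at carbon path, -0.23 e. The alkene carbons show C6 with a charge of -0.44 e at the transition state of the methylsulfonyl-bearing carbon at carbon path and C8 with a charge of -0.09 e. Beside them stand C6 with a charge of -0.41 e at the transition state of the methylsulfonyl-bearing carbon at nitrogen path and C8 with a charge of -0.11 e. At the carbon end of the chain, the charge on C4 at the transition state of the methylsulfonyl-bearing carbon at nitrogen path, 0.01 e, is more negative than that at the transition state of the methylsulfonyl-bearing carbon at carbon path, 0.06 e. Does the barrier go along with the charge on C4 at the transition state?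

In this pair the lower barrier in electronic energy above the separated molecules at ωB97M-V/def2-TZVP//B3LYP-D3(BJ)/def2-SVP in the gas phase goes with the more positive charge on C4 at the transition state.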